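A: Start with the drawing, `[H]/N=[CH:7]/[C:2](=C)[N:1]=[C:4](C)C`. C2 carries three things: a terminal methylene through a double bond, the nitrogen N1, and the carbon C7. C7 is the carbon of a terminal imine and holds one hydrogen. N1 is doubly bonded to C4, and C4 bears two methyl groups.

B: And on the product side?

A: `[H]/N=[CH:7]/[N+:1](=[C:4](C)C)[C-:2]=C`. C7 now sits on N1. N1 is drawn with a positive formal charge and three neighbours, and C2 is drawn with a negative formal charge, still doubly bonded to its methylene.

B: So C7-N1 forms and C2-C7 breaks. C7, C2 and N1 make a ring of three atoms at the transition state.

A: Yes, the imine carbon moves from C2 to the neighbouring nitrogen.

B: What would one expect from the structures alone?

A: The forecaster reasoned that the migrating carbon has to stay bridged between both ends while it crosses. It therefore expected bond making and bond breaking to run together, in one continuous stage. The forecaster judged the charge-separated product to be poorly stabilised, so the transition state should come late. It also expected the three-membered arrangement and the unfavourable product to push the barrier to a large value.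

B: Then we need a convention before any energy.

A: Here what follows is electronic energy at B3LYP-D3(BJ)/def2-SVP in the gas phase wherever nothing else is named, with each barrier counted from the minimum at the reactant end of the path. For the bonds, the bond orders are of Wiberg's kind, in the IAO basis.

B: Where does the top of the path lie?

A: The calculation says that the transition state lies at 47% of the stretch of the path in which the bonds change. On the position, the blind forecast that the transition state would be late does not hold: judged by how far the bond changes have come, the transition state is central.

B: Look at the three-membered ring close to that place. How are the two bonds of C7 doing there?

A: The calculation finds that at 50% of the stretch of the path in which the bonds change the electronic energy at B3LYP-D3(BJ)/def2-SVP in the gas phase is 77.5 kcal/mol above the minimum at the reactant end of the path, with C7-N1 at 1.53 Å (bond order 0.76), C2-C7 at 1.80 Å (0.49).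

B: Both bonds to C7 are partial there. Which one has moved on?

A: According to the calculation, C7-N1 is further along than C2-C7 at the transition state. Each bond also has its own marker along the path: C7-N1 reaches half of its change at 41% of the stretch of the path in which the bonds change, and C2-C7 reaches half of its change at 49% of that stretch.

B: Does that decide the sequence?

A: On the sequence, the blind forecast that the two bonds would change together along the path has the numbers leaning against it: they put C7-N1 ahead, though not by enough on every measure for a firm call.

B: And the shape of the path as a whole?

A: On that point, the forecast that the path would run in one stage does not hold: the path runs in two stages through a single transition state, with no minimum between them.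

B: Now the product end. What remains between C2 and C7, and where does the energy stand?

A: The calculation finds that at 100% of the stretch of the path in which the bonds change the electronic energy at B3LYP-D3(BJ)/def2-SVP in the gas phase is 59.6 kcal/mol above the minimum at the reactant end of the path, with C7-N1 at 1.46 Å (bond order 0.92), C2-C7 at 2.31 Å (0.04).

B: How high is the barrier itself?

A: The calculation gives a 78.0 kcal/mol barrier in electronic energy above the minimum at the reactant end of the path at B3LYP-D3(BJ)/def2-SVP in the gas phase. On the same geometries it gives an 82.9 kcal/mol barrier in electronic energy above the minimum at the reactant end of the path at ωB97M-V/def2-TZVP//B3LYP-D3(BJ)/def2-SVP in the gas phase.

B: And the estimate made from the structures?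

A: For the height, the blind forecast of 55.0 kcal/mol for the barrier in electronic energy above the minimum at the reactant end of the path at B3LYP-D3(BJ)/def2-SVP in the gas phase came out 23.0 kcal/mol too low.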